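Which bonds have to be made and which broken, atom by atom, in `CC(C)(C)[C:9]#[N+:6][CH2-:5].FC(F)(F)[C:4]#[N:7]>>CC(C)(C)[C:9]1=[N:6][CH2:5][N:7]=[C:4]1C(F)(F)F`? The step drawn here, read from left to right, is a 1,3-dipolar cycloaddition of a nitrile ylide to a nitrile. Two bonds have to be made: C9-C4 forms and C5-N7 forms. And which are gone? No link between two atoms of the left side is missing on the right. What changes in the drawing is multiplicity: C4-N7 is drawn as a triple bond on the left and as a double bond on the right, and the ylide's triple bond is drawn double in the product. What is the first molecule, then? It is the nitrile ylide: a tert-butyl group stands on C9, N6 in the middle carries the positive formal charge, and the methylene end C5 carries the negative one. Its partner is trifluoroacetonitrile, with a trifluoromethyl group on C4 and a terminal nitrogen, N7. What do you get on the right? You get one neutral molecule, a five-membered ring that runs C9, N6, C5, N7, C4 and back to C9. Its methylene carbon C5 stands between the two ring nitrogens.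

The geometries come from B3LYP-D3(BJ)/def2-SVP and stay the same at both levels; by reaction energy is meant the difference between the separate, relaxed molecules of the two sides; electronic energies in the gas phase are used throughout. This step's reaction energy reads -71.4 kcal/mol at B3LYP-D3(BJ)/def2-SVP and -73.9 kcal/mol at ωB97M-V/def2-TZVP: a shift of -2.5 kcal/mol. In this class, with 39 steps counted, the median shift is -2.9 kcal/mol and eight of ten fall between -3.7 kcal/mol and -2.3 kcal/mol; this step is among those counted and lies inside that span. For a further step in this class, the reaction energy at ωB97M-V/def2-TZVP is estimated as the one at B3LYP-D3(BJ)/def2-SVP less 2.9 kcal/mol; the margin is 0.8 kcal/mol (how far the span above reaches from its median); the margin tells how well the one level can stand in for the other in this class, not how accurate either is. Applied to this step, the rule turns -71.4 kcal/mol into -74.3 kcal/mol (less 2.9 kcal/mol), against -73.9 kcal/mol at ωB97M-V/def2-TZVP, a gap of 0.4 kcal/mol, inside the margin.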